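`Cl/[CH:4]=[CH:8]/[CH2:9][N:3]=[N+:7]=[N-:6]`

Exam question: for the step below, how far does the barrier differ from level to level when the saddle point and the minima on both sides stay as they were optimised?

In the reactant, C4 is an alkene carbon carrying the chlorine atom and one hydrogen. Its alkene partner C8 is joined to the methylene carbon C9, and C9 bears the azide group through N3, with N7 in the middle and N6 at the end of the chain of three nitrogens. The step as drawn is `Cl/[CH:4]=[CH:8]/[CH2:9][N:3]=[N+:7]=[N-:6]>>Cl[C@H:4]([N:6]=[N+:7]=[N-:3])[CH:8]=[CH2:9]`. In the product, C4 still carries the chlorine atom and now bears the azide group as well, through N6, while C8 and C9 make up a terminal alkene. Reading across the arrow, the new bond N6-C4 forms and N3-C9 breaks; C9-C8 rises to a double bond and C8-C4 drops to a single bond. N3 has no formal charge in the reactant and a negative one in the product, N6 the reverse, and N7 is positive on both sides.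

As drawn, from left to right, this step is a [3,3]-sigmatropic shift of an allylic azide (Winstein rearrangement).

The saddle point of this step and the minima on both sides were optimised at B3LYP-D3(BJ)/def2-SVP. Each other level is a single point on those structures: B3LYP/def2-SVP, B3LYP-D3(BJ)/def2-TZVP and M06-2X/def2-TZVP, taken in that order. The first of these has the basis set of the geometry's own level, and the third has the basis set of the second. What does going to each of them do to the barrier? How high is the barrier at each level? And what is the reaction energy at each?

For the numbers that come, the level is B3LYP-D3(BJ)/def2-SVP in the gas phase and the energies are given in electronic energy, unless something else is named; a barrier is counted from the reactant at its lowest located minimum.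

Starting with the level that keeps the basis set, going from B3LYP-D3(BJ)/def2-SVP to B3LYP/def2-SVP//B3LYP-D3(BJ)/def2-SVP, in electronic energy in the gas phase, raises the barrier, counted from the reactant at its lowest located minimum, by 2.3 kcal/mol. Next comes the other basis set: going from B3LYP-D3(BJ)/def2-SVP to B3LYP-D3(BJ)/def2-TZVP//B3LYP-D3(BJ)/def2-SVP, in electronic energy in the gas phase, lowers the barrier, counted from the reactant at its lowest located minimum, by 2.1 kcal/mol. The third single point completes the series, and going from B3LYP-D3(BJ)/def2-SVP to M06-2X/def2-TZVP//B3LYP-D3(BJ)/def2-SVP, in electronic energy in the gas phase, raises the barrier, counted from the reactant at its lowest located minimum, by 3.1 kcal/mol.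

Now the barriers themselves, in that order of levels. With the saddle point and the minima on both sides kept as optimised at B3LYP-D3(BJ)/def2-SVP, the barrier in electronic energy above the reactant at its lowest located minimum in the gas phase comes to 27.1 kcal/mol at B3LYP-D3(BJ)/def2-SVP, 29.4 kcal/mol at B3LYP/def2-SVP, 25.0 kcal/mol at B3LYP-D3(BJ)/def2-TZVP and 30.2 kcal/mol at M06-2X/def2-TZVP.

The two sides of the step are isomers, each drawn with one azide group and one chlorine atom. Between them the calculation places a reaction energy in electronic energy between the separate, relaxed molecules of the two sides at B3LYP-D3(BJ)/def2-SVP in the gas phase that comes to -0.6 kcal/mol. Beside it stands a reaction energy in electronic energy between the separate, relaxed molecules of the two sides at B3LYP/def2-SVP//B3LYP-D3(BJ)/def2-SVP in the gas phase that comes to 0.0 kcal/mol. The two others are a reaction energy in electronic energy between the separate, relaxed molecules of the two sides at B3LYP-D3(BJ)/def2-TZVP//B3LYP-D3(BJ)/def2-SVP in the gas phase that comes to -0.4 kcal/mol and a reaction energy in electronic energy between the separate, relaxed molecules of the two sides at M06-2X/def2-TZVP//B3LYP-D3(BJ)/def2-SVP in the gas phase that comes to -0.2 kcal/mol.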